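The forecaster could see the structures and the bonds that change, and could see no number from the calculation. The drawing is this: `C[c:1]1[n:5][n:11][cH:7][n:4][n:3]1.COB(OC)/[CH:6]=[CH:10]/C>>COB(OC)[C@@H:6]1[C@:1]2(C)[N:5]=[N:11][C@@H:7]([N:4]=[N:3]2)[C@H:10]1C`.

As drawn, from left to right, this step is a Diels-Alder reaction of an azine with an alkene.

Partner A is `C[c:1]1[n:5][n:11][cH:7][n:4][n:3]1`, which bears C1, N3, N4, N5, C7 and N11, and partner B is `C/[CH:10]=[CH:6]/B(OC)OC`, which bears C6 and C10.

What does the drawing say? The six-membered ring of partner A carries a methyl group on C1 and a hydrogen on C7. In partner B, C6 carries the boron group with its two methoxy groups, and C10 carries a methyl group. Two bonds form, C1-C6 and C7-C10. In the drawn product, C1 and C7 are bridgeheads joined by three bridges: C6-C10, N3-N4 and N5-N11. N3-N4 and N5-N11 are drawn there as double bonds, and C6-C10, C1-N3, C1-N5, N4-C7 and N11-C7 as single bonds.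

Which new bond should be the shorter one at the transition state? The forecaster reasoned that the methyl group would make C1 the less electrophilic ring carbon. It reasoned that C7 would be the more electrophilic one. The methyl group on C10 was thought to push density toward the double bond. The boron on C6 was thought to draw density away. The forecaster expected C10 to attack C7, probably misreading the alkene's polarity, since these two groups should make C6 the more nucleophilic carbon, and it expected C7-C10 to be the shorter bond with C1-C6 lagging.

What should the climb cost? The forecaster reasoned that the ring would be a reactive partner and that the alkene's highest occupied orbital would lie reasonably high. It expected the methyl group on C1 to raise the ring's lowest unoccupied orbital somewhat. It expected the trans alkene to add some cost as well. From this balance it guessed a figure for the barrier in enthalpy.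

How far along should the transition state be? The forecaster reasoned that bond formation would be only partly advanced and that the ring would be only partly disrupted. It concluded that the transition state would be central.

Now the calculation, and the new bonds at the saddle point. The optimised structure has a C1-C6 distance of 2.18 Å at the transition state. The forecast of 2.35 Å for C1-C6 is 0.17 Å longer than the calculated value. The other new bond stands at a C7-C10 distance of 2.09 Å. The forecast of 2.15 Å for C7-C10 is 0.06 Å longer than the calculated value and counts as a hit. C7-C10 at the transition state, 2.09 Å, is shorter than C1-C6, 2.18 Å. Next come a C1-C6 distance of 1.57 Å at the product end of the path and a C7-C10 distance of 1.57 Å.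

What motion carries the system over the saddle point? The calculation finds a single imaginary frequency of 429i cm-1. Of the stretching of the two forming bonds in the imaginary mode, C1-C6 makes up 40%.

How far have the bonds come? The charges are IAO charges and the bond orders are of Wiberg's kind, in the IAO basis, at B3LYP-D3(BJ)/def2-SVP. The new bonds show a C1-C6 bond order of 0.36 at the transition state and a C7-C10 bond order of 0.40. The bond of the alkene shows a C6-C10 bond order of 1.42, and the two nitrogen-nitrogen bonds show an N3-N4 bond order of 1.63 and an N5-N11 bond order of 1.60. C1-C6 has made 39% of its change in bond order, and C7-C10 has made 43% of its change in bond order. On average the two forming bonds stand at 41% of their change in bond order. The blind forecast that the transition state would be central holds: the transition state is central. At the transition state, C7-C10 and C1-C6 are about equally far along. Along the path the bonds change in one stage.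

What does the passage cost in energy? What follows is enthalpy at M06-2X/def2-TZVP on geometries from B3LYP-D3(BJ)/def2-SVP in the gas phase wherever nothing else is named, with each barrier counted from the separated molecules. Bending the partners into their shapes at the saddle point comes first in this account: the electronic distortion energy of partner B at B3LYP-D3(BJ)/def2-SVP in the gas phase, 13.4 kcal/mol, is smaller than that of partner A, 22.3 kcal/mol. Against that stands an electronic interaction energy of -27.8 kcal/mol between the two distorted partners at the transition state at B3LYP-D3(BJ)/def2-SVP in the gas phase.

Where do the two sides of the drawing end up? The computed step has a reaction energy of -16.6 kcal/mol in enthalpy between the separate, relaxed molecules of the two sides at M06-2X/def2-TZVP//B3LYP-D3(BJ)/def2-SVP in the gas phase.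

How high is the pass? In the calculation, with the saddle point and the minima on both sides kept as optimised at B3LYP-D3(BJ)/def2-SVP, the barrier in enthalpy above the separated molecules in the gas phase comes to 9.1 kcal/mol at B3LYP-D3(BJ)/def2-SVP, 22.1 kcal/mol at B3LYP/6-31G(d), 8.7 kcal/mol at B3LYP-D3(BJ)/6-31G(d), 14.2 kcal/mol at B3LYP-D3(BJ)/def2-TZVP and 14.2 kcal/mol at M06-2X/def2-TZVP. The blind forecast of 21.5 kcal/mol for the barrier in enthalpy above the separated molecules at M06-2X/def2-TZVP//B3LYP-D3(BJ)/def2-SVP in the gas phase lies 7.3 kcal/mol over the calculated value.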